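`Fc1ccc([CH2:8]/[CH:6]=[CH:4]\[CH:2]=[CH:10]/[CH:1]=[CH2:7])cc1>>Fc1ccc(/[CH:8]=[CH:6]/[CH:4]=[CH:2]\[CH:10]=[CH:1]/[CH3:7])cc1`

`COC(OC)[CH2:8]/[CH:6]=[CH:4]\[CH:2]=[CH:10]/[CH:1]=[CH2:7]>>COC(OC)/[CH:8]=[CH:6]/[CH:4]=[CH:2]\[CH:10]=[CH:1]/[CH3:7]`

As drawn, from left to right, either reaction is a [1,7]-sigmatropic hydrogen shift.

Both members share one unbranched chain of seven carbons, read from C8 through C6, C4, C2, C10 and C1 to C7. In each reactant, C8 is a saturated carbon that carries hydrogen H8, and the three conjugated carbon-carbon double bonds C6-C4, C2-C10 and C1-C7 run from it to the methylene end at C7. The same bonds change in both reactions. H8-C8 breaks and H8-C7 forms, so the hydrogen passes from one end of the chain to the other. Each of C6-C4, C2-C10 and C1-C7 drops to a single bond. Each of C8-C6, C4-C2 and C10-C1 rises to a double bond. The one group that is changed stands directly on C8, the atom that gives up H8. In the 4-fluorophenyl member it is a benzene ring with fluorine para to the ring carbon bonded to C8. In the dimethoxymethyl member it is a carbon with two methoxy groups and one hydrogen. Each product is again a conjugated triene, with C8 now an alkene carbon that holds the group and C7 now a methyl group.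

Two barriers that lie 1.0 kcal/mol or less apart count as too close to call; the two barriers have the same kind of zero: the reactant at its lowest located minimum; both kinds of energy are computed on one set of geometries, optimised at B3LYP-D3(BJ)/def2-SVP, with the harmonic frequencies from there; the barriers are given at B3LYP-D3(BJ)/def2-SVP, in the gas phase, all of them; the free energies are for 298.15 K, each molecule taken as an ideal gas at 1 atm. The barriers in electronic energy are 18.2 kcal/mol for the 4-fluorophenyl member and 20.3 kcal/mol for the dimethoxymethyl member; between the two lies a gap of 2.1 kcal/mol, the 4-fluorophenyl member being the lower. The 4-fluorophenyl member's barrier stands at 18.0 kcal/mol and the dimethoxymethyl member's at 19.4 kcal/mol in free energy; the 4-fluorophenyl member's is the lower by 1.4 kcal/mol. Between electronic energy and free energy the two barriers move by -0.2 kcal/mol (the 4-fluorophenyl member) and -0.9 kcal/mol (the dimethoxymethyl member): the gap (the dimethoxymethyl member's barrier less the 4-fluorophenyl member's) goes from +2.1 kcal/mol to +1.4 kcal/mol and so moves by 0.7 kcal/mol. Taking the counted pairs of the class together, 164 pairs of 66 reactions, a single barrier moves by a median of 0.7 kcal/mol, the gap of a pair by a median of 0.3 kcal/mol, signs left aside; eight of ten gaps stay within 0.7 kcal/mol; where the gap is called in electronic energy, in 102 pairs, the order holds in free energy in 79, turns in none and is too close to call in 23; this pair is one of those counted. If a further pair of this class is in question, the gap in free energy is usually found within 0.7 kcal/mol of the gap in electronic energy; against a gap's 0.3 kcal/mol, a barrier's own median move is 0.7 kcal/mol: twice as much or more; these numbers leave aside how near the harmonic treatment comes to the truth. This pair's own move of the gap, 0.7 kcal/mol, lies within the 0.7 kcal/mol that covers eight cases of ten; the 4-fluorophenyl member has the lower barrier in electronic energy and in free energy alike: the order holds.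

How often such an estimate holds was counted on some computed cases of the class; for further cases it may hold less often.

On the same geometries the more reliable ωB97M-V/def2-TZVP gives electronic barriers of 25.2 kcal/mol for the 4-fluorophenyl member and 26.8 kcal/mol for the dimethoxymethyl member.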